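One bond has to be made in `N#C[C:7](=[CH2:5])[CH-:2][N+:1]#[C:6]c1cccc(F)c1>>N#C[C:7]1=[CH:2][N:1]=[C:6](c2cccc(F)c2)[CH2:5]1`: C6-C5, between the methylene end C5 and C6, the carbon that carries the fluorophenyl ring. No bond has to be broken entirely. Among the bonds that change as drawn, C7-C5 drops to a single bond, C2-C7 rises to a double bond, and C6-N1, drawn triple on the left, is drawn double on the right. The product `N#CC1=CN=C(c2cccc(F)c2)C1` holds a five-membered ring. As drawn, from left to right, this step is a 1,5-electrocyclisation of a C-vinyl nitrile ylide.

How high is the saddle point between the two minima? And how many numbers can stand for that one height, depending on the kind of energy in which it is counted? A convention comes first: unless something else is named, an energy here is an electronic energy at ωB97M-V/def2-TZVP on geometries from B3LYP-D3(BJ)/def2-SVP in the gas phase and a barrier is counted from the reactant at its lowest located minimum. On that footing, the step has an 8.7 kcal/mol barrier in electronic energy above the reactant at its lowest located minimum at ωB97M-V/def2-TZVP//B3LYP-D3(BJ)/def2-SVP in the gas phase. With the zero-point term included, the same saddle point stands at an 8.4 kcal/mol barrier in electronic energy with zero-point energy above the reactant at its lowest located minimum at ωB97M-V/def2-TZVP//B3LYP-D3(BJ)/def2-SVP in the gas phase. The next kind of energy is enthalpy, and there the step shows a 7.8 kcal/mol barrier in enthalpy above the reactant at its lowest located minimum at ωB97M-V/def2-TZVP//B3LYP-D3(BJ)/def2-SVP in the gas phase.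

The free energy of activation is the difference in Gibbs free energy between the transition state and the reactant, the quantity that enters the rate constant of a step in transition state theory. The harmonic treatment gives a 10.0 kcal/mol barrier in free energy (harmonic, 1 atm) above the reactant at its lowest located minimum at ωB97M-V/def2-TZVP//B3LYP-D3(BJ)/def2-SVP in the gas phase. A separate treatment of the low vibrational modes brings a 9.3 kcal/mol barrier in free energy (low modes after Grimme, 1 atm) above the reactant at its lowest located minimum at ωB97M-V/def2-TZVP//B3LYP-D3(BJ)/def2-SVP in the gas phase. What happens when the standard state is changed? The harmonic route then arrives at a 10.0 kcal/mol barrier in free energy (harmonic, 1 M) above the reactant at its lowest located minimum at ωB97M-V/def2-TZVP//B3LYP-D3(BJ)/def2-SVP in the gas phase. The low-mode route arrives at a 9.3 kcal/mol barrier in free energy (low modes after Grimme, 1 M) above the reactant at its lowest located minimum at ωB97M-V/def2-TZVP//B3LYP-D3(BJ)/def2-SVP in the gas phase.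

The shifts between kinds of energy can also be read directly from the computed values. For the harmonic route, at B3LYP-D3(BJ)/def2-SVP in the gas phase, free energy (harmonic, 1 atm) in place of electronic energy raises the barrier, counted from the reactant at its lowest located minimum, by 1.3 kcal/mol. For the low-mode route, at B3LYP-D3(BJ)/def2-SVP in the gas phase, free energy (low modes after Grimme, 1 atm) in place of electronic energy moves the barrier, counted from the reactant at its lowest located minimum, by 0.6 kcal/mol: the two values count as about the same.

Where does the step lead? The step has a reaction energy of -46.6 kcal/mol in electronic energy between the minima at the two ends of the path at B3LYP-D3(BJ)/def2-SVP in the gas phase. The step also has a reaction energy of -53.6 kcal/mol in electronic energy between the minima at the two ends of the path at ωB97M-V/def2-TZVP//B3LYP-D3(BJ)/def2-SVP in the gas phase.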